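On seeing the structures, the forecaster thought at once of charge. The step as drawn is `n1c2ccc(cc2[n:5]cc1N1CCNCC1)C#N.[CH3:6][Cl:1]>>c12cc(ccc2nc(c[n+:5]1[CH3:6])N1CCNCC1)C#N.[Cl-:1]`. The drawing shows an SN2 attack on an alkyl halide by a pyridine-type ring nitrogen. The left side holds two neutral molecules. The substrate carries a cyano group on its benzene ring and a piperazine ring on its other ring, and N5 is a nitrogen of the fused ring system, bonded to two ring carbons. The chloromethane brings C6, which is bonded to Cl1 and three hydrogens. The right side holds a ring cation with a methyl group on N5, along with a chloride ion. N5-C6 forms and C6-Cl1 breaks.

The forecaster reasoned that neutral reactants becoming a cation and an anion would have to pay for the separation of charge at the saddle point. It reasoned that N5 would be a weak nucleophile. The forecaster thought the cyano group would pull density from the rings and lower the energy of the lone pair. It expected the piperazinyl group to help N5 only slightly, with its donation going mainly to the other ring nitrogen. The forecaster argued that the large ring system should spread some of the positive charge and offset part of the cost. The forecaster reasoned that joining two molecules into one should add a further cost in free energy. It pictured a late transition state with the carbon-chlorine bond strongly stretched. It expected the forming nitrogen-carbon bond to be fairly short. The forecaster reasoned that a poor nucleophile would have to come close before chloride could leave.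

Now for the computed structures. A neural network potential named OrbMol v2 provided structures and energies. The zero is the isolated molecules, with gas-phase free energy (298 K and 1 atm, low modes after Grimme), unless noted. This step carries a 49.3 kcal/mol barrier. The blind forecast of 39.0 kcal/mol for the barrier proved 10.3 kcal/mol too low. The barrier is that of a single initial conformer.

Next come the two changing bonds at the transition state. GFN2-xTB yielded both the charges and the Wiberg bond orders. The computed structure shows N5-C6 with a bond order of 0.54 at the transition state and C6-Cl1 with a bond order of 0.36.

For the bond to chlorine, the geometries give a C6-Cl1 length of 1.78 Å at the path's reactant end and C6-Cl1 measuring 2.40 Å in the transition state. The guess of 2.42 Å for C6-Cl1 ended up 0.02 Å too long.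

The new bond to the ring nitrogen shows N5-C6 measuring 1.50 Å in the path's last minimum and N5-C6 measuring 1.83 Å at the saddle. The guess of 1.90 Å for N5-C6 lay 0.07 Å too long. The potential stands in for ωB97M-V in def2-TZVPD.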